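`C[n:8]1c(N)[cH:5][cH:6][cH:2]1`

What has to happen to the bonds? C5-H5 breaks and C6-H5 forms: H5 moves from C5 to the neighbouring ring carbon C6, and C5, C6 and H5 make up a ring of three atoms at the transition state. For the methyl member the step is written `C[n:8]1c(N)[cH:5][cH:6][cH:2]1>>C[N:8]1C(N)=[C-:5][CH2:6][CH+:2]1`, and for the hydrogen member `Nc1[cH:5][cH:6][cH:2][nH:8]1>>NC1=[C-:5][CH2:6][CH+:2][NH:8]1`.

What is changed between the two? Only the group on N8, a methyl group in `C[n:8]1[cH:2][cH:6][cH:5]c1N` and a hydrogen in `Nc1[cH:5][cH:6][cH:2][nH:8]1`. Where does N8 sit? It neither takes up nor gives away H5. N8 is bonded to C2, and C2 is bonded to C6, the carbon that receives H5. In the drawn products C2 carries a formal positive charge and C5 a formal negative one.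

Two things are open. How high is each barrier? And how does each transition state look once the group on N8 is exchanged?

An energy needs its convention: unless something else is named, an energy here is an electronic energy at ωB97M-V/def2-TZVP on geometries from B3LYP-D3(BJ)/def2-SVP in the gas phase, and a barrier is counted from the minimum at the reactant end of the path. At this level of theory, from the hydrogen member to the methyl member the barrier goes down by 1.7 kcal/mol, from 80.6 kcal/mol to 78.9 kcal/mol.

Now the transition states, one bond at a time. C6 stands as near to N8 as C5 does in the drawn ring. How long is the bond to C6, and how long the one being given up? The calculation gives, for the methyl case, that C5-H5 at the transition state of the methyl member, 1.51 Å, is longer than C6-H5, 1.18 Å. With hydrogen on N8 it gives that C6-H5 at the transition state of the hydrogen member, 1.18 Å, is shorter than C5-H5, 1.53 Å.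

How far have the bonds changed, and how evenly? A definition is needed here: bond orders are Wiberg bond orders in the IAO basis, at B3LYP-D3(BJ)/def2-SVP. By that count, as this model has it, the two members are about the same in the C6-H5 distance, the C5-H5 distance, the mean share of their change in bond order that the two forming and breaking bonds have made and the synchronicity, all at the transition state. As for the place along the path, the calculation finds that the transition state is late in both members.

Where does each step end? At this level, the reaction energy in electronic energy between the minima at the two ends of the path at ωB97M-V/def2-TZVP//B3LYP-D3(BJ)/def2-SVP in the gas phase for the methyl member, 71.5 kcal/mol, is lower than that for the hydrogen member, 73.8 kcal/mol.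

What comes with the lower barrier in this pair?

In this pair the lower barrier at ωB97M-V/def2-TZVP goes with the lower reaction energy between the minima at the two ends of the path.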